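The ketene `O=[C:1]=[CH:8]Cl` carries a chlorine and a hydrogen on its terminal carbon C8, and its central carbon C1 bears a doubly bonded oxygen. The aldehyde `C[CH:4]=[O:2]` carries a methyl group and a hydrogen on its carbonyl carbon C4, and O2 is the carbonyl oxygen. The chlorine therefore stands on one of the carbons that will be joined, and the methyl group stands on the other.

What can these two molecules make? C8-C4 forms and C1-O2 forms, while C8-C1 drops to a single bond and C4-O2 drops to a single bond: `O=[C:1]=[CH:8]Cl.C[CH:4]=[O:2]>>C[C@H:4]1[C@H:8](Cl)[C:1](=O)[O:2]1`. Either product holds a four-membered ring. In that ring C4 and C8 each have four different neighbours, so two arrangements of the methyl group and the chlorine can be drawn.

Both paths make the same bonds, and the fork lies in the arrangement alone. The two paths go by the names of their products. On the trans lactone path, which ends in `C[C@@H]1OC(=O)[C@H]1Cl`, the methyl group and the chlorine stand on opposite sides of the ring. On the cis lactone path, which ends in `C[C@H]1OC(=O)[C@H]1Cl`, they stand on the same side.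

From the structures alone, which arrangement should be reached over the lower barrier? The forecaster pictured the aldehyde coming in roughly perpendicular to the ketene. The forecaster reasoned that the oxygen would reach C1 from the side. The forecaster thought that the chlorine would lie in the plane of the ketene. The forecaster reasoned that the methyl group would point away from the ketene on the cis lactone path. The forecaster judged that the trans lactone path would hold the methyl group over the ketene, close to the chlorine. The forecaster argued that a small electrostatic attraction between the chlorine and the aldehyde carbon would be easier to sustain on the cis lactone path. The forecaster expected that the cis lactone path would have the lower barrier, and it guessed a figure for the gap.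

Barriers are counted from the separated molecules; unless something else is named they are given in electronic energy, in the gas phase, at ωB97M-V/def2-TZVP//B3LYP-D3(BJ)/def2-SVP. On the order of the two barriers, the blind forecast that the cis lactone path would have the lower barrier does not hold: the barrier in electronic energy above the separated molecules at ωB97M-V/def2-TZVP//B3LYP-D3(BJ)/def2-SVP in the gas phase on the cis lactone path, 18.3 kcal/mol, is higher than that on the trans lactone path, 16.8 kcal/mol. The blind forecast of 1.5 kcal/mol for the gap by which the cis lactone path would lie below the other, both barriers taken in electronic energy above the separated molecules at ωB97M-V/def2-TZVP//B3LYP-D3(BJ)/def2-SVP in the gas phase, came out 3.0 kcal/mol too large.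

What do the two transition states look like? The trans lactone path shows lengths of 2.44 Å for C8-C4 and 1.67 Å for C1-O2 at the transition state of the trans lactone path, and the cis lactone path shows lengths of 2.35 Å for C8-C4 and 1.78 Å for C1-O2 at the transition state of the cis lactone path. For the carbon-oxygen bond taken alone, C1-O2 at the transition state of the trans lactone path, 1.67 Å, is shorter than that bond at the transition state of the cis lactone path, 1.78 Å.

How far have the forming bonds come at these two points? For this question, by bond order is meant the Wiberg bond order in the IAO basis, at B3LYP-D3(BJ)/def2-SVP. The mean share of their change in bond order that the two forming bonds have made at the transition state of the trans lactone path, 38%, and that at the transition state of the cis lactone path, 33%, are about the same. Placed on the reaction path, the transition state is early in both paths. The balance between the two forming bonds comes as a synchronicity, and the synchronicity at the transition state of the cis lactone path, 0.80, is larger than that at the transition state of the trans lactone path, 0.71.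

What lies at the far end of each path? Both end in a lactone with the same ring, and the calculation sets the two products side by side: the reaction energy in electronic energy between the separate, relaxed molecules of the two sides at ωB97M-V/def2-TZVP//B3LYP-D3(BJ)/def2-SVP in the gas phase on the trans lactone path, -38.1 kcal/mol, and that on the cis lactone path, -38.1 kcal/mol, are about the same.

Back at the two transition states, the verdict on the pair can now be stated. The trans lactone path is favoured over the cis lactone path, of the paths computed. In numbers, the barrier in electronic energy above the separated molecules at ωB97M-V/def2-TZVP//B3LYP-D3(BJ)/def2-SVP in the gas phase of the cis lactone path lies 1.5 kcal/mol above that of the trans lactone path. Beside this stands a second pair of barriers, where the barrier in electronic energy above the separated molecules at B3LYP-D3(BJ)/def2-SVP in the gas phase on the trans lactone path, 12.2 kcal/mol, is lower than that on the cis lactone path, 14.2 kcal/mol.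

Does the C8-C4 distance at the transition state go along with the barrier in this pair?

In this pair the lower barrier in electronic energy above the separated molecules at ωB97M-V/def2-TZVP//B3LYP-D3(BJ)/def2-SVP in the gas phase goes with the longer C8-C4 distance at the transition state.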